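`[H]/N=[C:2](/[N:1]=[C:5](\C)O)[C:9](N)=O`

Bonds to make and break, C9-C5 and C9-C2, read off this reaction: `[H]/N=[C:2](/[N:1]=[C:5](\C)O)[C:9](N)=O>>C[C:5](O)([N:1]=[C:2]=N)[C:9](N)=O`. The steps classed with this one are steps that start from one molecule, taken from two public data sets and computed anew; they share one pattern of bonds with it: a carbon-carbon bond forms, a carbon-carbon bond breaks, a carbon-nitrogen single bond becomes a double bond and a carbon-nitrogen double bond becomes a single bond. Of a structure only the changing bonds, and which of them have an atom in common, decide on membership; 10 non-hydrogen atoms is the largest member's size. The reactant is an open chain, with no ring anywhere in the drawing. C2 carries an imino group through a carbon-nitrogen double bond, and it has single bonds to N1 and to C9. C9 is the carbonyl carbon of a primary amide group, so the amide group is bonded directly to C2. N1 links C2 to C5, single to C2 and double to C5. C5 bears a methyl group and a hydroxyl group, and it has no bond to C9 in the reactant. The amide carbon C9 is the atom that changes its neighbour: C9-C2 breaks and C9-C5 forms. In the same step C2-N1 rises to a double bond and C5-N1 drops to a single bond. At the saddle point C9, C2, N1 and C5 form a ring of four atoms. New in the product: a carbodiimide unit, with C2 now doubly bound to N1 and to the imino nitrogen and bearing no carbon at all. C5 is now a saturated carbon with four single bonds, to the methyl group, the hydroxyl oxygen, N1 and the amide carbon C9. Both barriers count from the minimum at the reactant end of the path, at B3LYP-D3(BJ)/def2-SVP, with geometries and harmonic frequencies of that level, as an ideal gas at 298.15 K and 1 atm; in this class one molecule passes through the saddle point. A Gibbs free energy of activation adds to the electronic barrier the changes in zero-point energy, thermal enthalpy and, times minus the temperature, entropy. In free energy the barrier of this step reads 77.0 kcal/mol, in electronic energy 80.1 kcal/mol: they differ by the correction, -3.1 kcal/mol. 139 of this class's steps give a median correction of -2.2 kcal/mol; their middle four fifths span -4.0 kcal/mol to -0.6 kcal/mol; the step told here lies inside that range. For a further step of the class: its electronic barrier less 2.2 kcal/mol, margin 1.8 kcal/mol: enough in at least four of five counted steps. Here: 77.9 kcal/mol with the median correction, 77.0 kcal/mol by the calculation: 0.9 kcal/mol apart, inside the margin.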